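`CC[C@@:2]1(c2cc(F)cc(F)c2)[CH2:1][C:5](=O)[O:9]1>>CC[C:2](c1cc(F)cc(F)c1)=[O:9].O=[C:5]=[CH2:1]`

`CCC(=O)[C@@:2]1(CC)[CH2:1][C:5](=O)[O:9]1>>CCC(=O)[C:2](CC)=[O:9].O=[C:5]=[CH2:1]`

One class holds both reactions shown: taken from left to right as drawn, either one is a [2+2] cycloreversion of a beta-lactone to a ketene and a carbonyl compound.

Both left-hand sides hold a single molecule built around a four-membered ring, and both right-hand sides hold two molecules, one of which is the same ketene, `[CH2:1]=[C:5]=O`. The ring of each beta-lactone runs through C1, C2, O9 and C5: C1 is a methylene carbon, C5 is the lactone's carbonyl carbon, O9 is the ring oxygen, and C2 carries two substituents, one of them an ethyl group. On the right-hand side, C1-C2 and O9-C5 are gone. C1-C5 rises to a double bond, and C2-O9 rises to a double bond, which makes C2 a carbonyl carbon. The one group changed is the other substituent on C2. The 3,5-difluorophenyl member has a 3,5-difluorophenyl group there, joined to C2 through a ring carbon, with its two fluorine atoms further off. The propanoyl member has a propanoyl group there, joined to C2 through its own carbonyl carbon. In both members, this group sits directly on C2, an atom whose bonds change, on each side of the reaction. The carbonyl compound on the right is the ketone `CCC(=O)c1cc(F)cc(F)c1` in the 3,5-difluorophenyl member and the diketone `CCC(=O)C(=O)CC` in the propanoyl member, whose two carbonyl groups stand on adjacent carbons.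

The structures of reactants and products were optimised once, in the gas phase, and both media use them; one definition serves both members: right-hand side less left-hand side, taken between the separate, relaxed molecules of the two sides; two reaction energies within 1.0 kcal/mol of each other are too close to call; otherwise the more negative one is named as the lower; only the medium changes; the reaction energies stay electronic and at B3LYP-D3(BJ)/def2-SVP.

Taken in the gas phase, the reaction energy is 26.3 kcal/mol in the 3,5-difluorophenyl member's case and 29.8 kcal/mol in the propanoyl member's; the two differ by 3.5 kcal/mol, with the 3,5-difluorophenyl member the lower.

For the reaction energy in a conductor-like polarizable continuum model of acetonitrile the calculation returns 26.5 kcal/mol for the 3,5-difluorophenyl member and 30.8 kcal/mol for the propanoyl member; the difference comes to 4.3 kcal/mol, and the lower value belongs to the 3,5-difluorophenyl member.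

The propanoyl member's reaction energy less the 3,5-difluorophenyl member's equals the energy of an exchange on paper, in which the propanoyl member's reaction runs forwards and the 3,5-difluorophenyl member's backwards.

From the gas phase to the conductor-like model of acetonitrile, +0.2 kcal/mol is the shift of the 3,5-difluorophenyl member's reaction energy and +1.0 kcal/mol that of the propanoyl member's: the difference goes from +3.5 kcal/mol to +4.3 kcal/mol, a change of 0.8 kcal/mol.

The count for this class covers 170 pairs built from 138 reactions: a pair's difference changes by a median of 0.5 kcal/mol, against 0.4 kcal/mol for a reaction energy alone, both as sizes; in eight pairs out of ten the change is 1.0 kcal/mol or less; a lower member can be named in the gas phase in 136 pairs: in the conductor-like model of acetonitrile the same member is lower in 129, the other in none, and the call is too close in 7; this pair is one of the pairs counted for the class.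

In the case of one more pair from this class, no correction is applied: the difference in the gas phase is taken over in the conductor-like model of acetonitrile, and eight times out of ten that misses by 1.0 kcal/mol or less; the ranking is kept in 129 of 136 ranked pairs; here the difference is no steadier than a single reaction energy, whose median shift is 0.4 kcal/mol against 0.5 kcal/mol; what is measured is the change of medium, not the error of the continuum model.

In this pair the difference changes by 0.8 kcal/mol, within the rule's 1.0 kcal/mol; the 3,5-difluorophenyl member stays the lower member, in the gas phase and in the conductor-like model of acetonitrile.

How often such an estimate holds was counted on some computed cases of the class; for further cases it may hold less often.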